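Student: I am looking at `O=[C:1]=[CH2:2].CO[C:5]#[C:6]C>>CO[C:5]1=[C:6](C)[C:1](=O)[CH2:2]1`. What happens to the bonds, how high is the barrier, and what does the transition state look like?

Tutor: The forecaster judged the methoxy group on C5 to be the decisive substituent. Before we follow that thought, let us read the drawing with care. The step drawn here, read from left to right, is a [2+2] cycloaddition of a ketene with an alkyne to a cyclobutenone. Partner A is `[CH2:2]=[C:1]=O`, which bears C1 and C2, and partner B is `C[C:6]#[C:5]OC`, which bears C5 and C6. In partner A, C1 is the carbonyl carbon and C2 is the methylene end. In partner B, the triple bond joins C5 and C6; C5 carries the methoxy group and C6 carries the methyl group. Two bonds form: C1-C6 and C2-C5. The product is drawn with a four-membered ring, and that ring keeps a carbonyl group and a carbon-carbon double bond.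

Now back to the forecaster's line of thought. The forecaster reasoned that the oxygen lone pair would donate into the triple bond and push electron density onto C6. C6 should then be the nucleophilic end, and C5 should be the end able to stabilise positive charge. The methyl group on C6 was thought to add a little more donation at the same carbon. The forecaster reasoned that C1 would be the electrophile of partner A. Once C1-C6 was being made, C2 should become a negatively charged terminus that would close onto an electron-poor C5. The forecaster expected a strongly uneven transition state, with C1-C6 formed well ahead of C2-C5. The forecaster expected both bonds to be still long compared with their final single bonds. Because the ring would be far from closed, the forecaster concluded that the transition state should be early. The forecaster assumed that the reactive ketene and the charge separation at the transition state would both ease the climb.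

Now to the calculation, taking the two new bonds one at a time. The optimised structure has C1-C6 at 1.65 Å at the transition state. The forecast of 2.05 Å for C1-C6 was 0.40 Å too long. For the other new bond, the same structure has C2-C5 at 2.57 Å. On that distance, the forecast of 2.75 Å for C2-C5 was 0.18 Å too long.

Lengths alone give only part of the look of the structure, and bond orders come next. Charges are IAO charges and bond orders are Wiberg bond orders in the IAO basis, at B3LYP-D3(BJ)/def2-SVP. The optimised structure carries a C1-C6 bond order of 0.70 at the transition state and a C2-C5 bond order of 0.21. C1-C6 has covered 65% of the way to its product bond order, and C2-C5 has covered 21% of the way to its product bond order. On average the two forming bonds stand at 43% of their change in bond order. The blind forecast that the transition state would be early does not hold: the transition state is central.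

What about the course of the path? Along the path the bonds change in one stage. Along the path C1-C6 changes before C2-C5. Among the orbitals of the two partners, the gap from the HOMO of partner B to the LUMO of partner A at B3LYP-D3(BJ)/def2-SVP, 5.0 eV, is smaller than the gap from the HOMO of partner A to the LUMO of partner B at B3LYP-D3(BJ)/def2-SVP, 8.2 eV.

That leaves the energies. What follows is electronic energy at ωB97M-V/def2-TZVP on geometries from B3LYP-D3(BJ)/def2-SVP in the gas phase wherever nothing else is named, with each barrier counted from the complex of the two partners. The step as a whole has a reaction energy in electronic energy between the minima at the two ends of the path at ωB97M-V/def2-TZVP//B3LYP-D3(BJ)/def2-SVP in the gas phase that comes to -48.9 kcal/mol. The climb to the transition state comes out as a barrier of 23.7 kcal/mol in electronic energy above the complex of the two partners at ωB97M-V/def2-TZVP//B3LYP-D3(BJ)/def2-SVP in the gas phase. The blind forecast of 15.0 kcal/mol for the barrier in electronic energy above the complex of the two partners at ωB97M-V/def2-TZVP//B3LYP-D3(BJ)/def2-SVP in the gas phase was 8.7 kcal/mol too low.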